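Which groups sit on the reacting atoms of `[N-:7]=[N+:2]=[O:9].COc1ccc([C:3]#[CH:6])cc1>>COc1ccc(-[c:3]2[n:7][n:2][o:9][cH:6]2)cc1`? On the left stand two molecules. Nitrous oxide is a chain of three atoms: N7 at one end with the formal negative charge, N2 in the middle with the formal positive charge, O9 at the other end. In the alkyne, C3 bears a phenyl ring with a methoxy group opposite the alkyne on that ring, and C6 bears a hydrogen.

As drawn, from left to right, this step is a 1,3-dipolar cycloaddition of nitrous oxide to an alkyne.

Which bonds change between these atoms? Two bonds form: O9-C6 joins the oxygen end of the chain to the alkyne carbon that bears the hydrogen, and N7-C3 joins the nitrogen end to the alkyne carbon that bears the methoxyphenyl group. C6-C3 is drawn triple in the alkyne, while O9-N2 and N2-N7 are drawn double in nitrous oxide.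

What is new in the product? It holds a ring of two carbons, two nitrogens and one oxygen, and those three drawn multiple bonds are now ring bonds. C3 bears the methoxyphenyl group on that ring, C6 its hydrogen, and N7, N2 and O9 each bear only their two ring neighbours.

In this class two molecules meet at the saddle point; its barriers here are measured from the separated molecules, at B3LYP-D3(BJ)/def2-SVP, on that level's own geometries and harmonic frequencies, each gas ideal at 1 atm, 298.15 K.

From electronic to Gibbs free energy a barrier adds three changes: zero-point energy, thermal enthalpy, and entropy times minus the temperature.

This step shows 24.2 kcal/mol as electronic barrier and 34.8 kcal/mol in free energy, hence a correction of +10.6 kcal/mol.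

The entropy term alone comes to +10.6 kcal/mol: at the saddle point two molecules move as one unit, and free motion has turned into vibration.

Four in five corrections among 119 counted steps of this class fall between +10.5 kcal/mol and +12.3 kcal/mol; the median is +11.0 kcal/mol; the step told here lies inside that range.

An estimate for a further step of the class: its electronic barrier and 11.0 kcal/mol on top, give or take 1.3 kcal/mol; at least four counted steps in five bear that out.

Checked on this step itself: 35.2 kcal/mol from the rule, 34.8 kcal/mol from the calculation, a distance of 0.4 kcal/mol, inside the margin.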